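`Fc1cc2c(cc1F)[n:3](C1C[CH2:8]1)[c:6](-[c:5]1[c:4]([CH3:7])ccn[cH:9]1)[n:2]2`

A: The part that moves is C5-C6, the single bond joining a pyridine ring to a benzimidazole. Here is the whole molecule: `Fc1cc2c(cc1F)[n:3](C1C[CH2:8]1)[c:6](-[c:5]1[c:4]([CH3:7])ccn[cH:9]1)[n:2]2`.

B: Nothing else ties those ring systems together, and every bond stays intact from start to end. What happens here is a turn about the bond between two aromatic rings, through the plane.

A: Where do our numbers come from?

B: The source is the neural network potential OrbMol v2.

A: Then let us read the drawing first. Which atoms stand at the edges of the moving bond?

B: Around C5-C6, N3 bears a branched alkyl carbon, N2 is bare, C4 bears a methyl group and C9 bears a hydrogen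

A: That branched carbon belongs to a cyclopropyl ring, and C8 is a ring carbon within it. H7 sits on the methyl group, and H9 sits on C9. The fluorines lie on the benzene ring, away from the moving bond. Two things remain open in the drawing: which edges meet, and how far the rings turn. Which partners meet on this path?

B: Going through the plane brings C4 past N2 and C9 past N3

A: How far do the rings turn?

B: The twist about C5-C6 is about 50° before the turn, 14° at the saddle point and about 60° after the turn

A: Which torsion follows the passage?

B: The torsion angle C4-C5-C6-N3 measures 163° at the saddle point

A: What happens on the methyl side?

B: Where C4 passes N2, H7···N2 closes to 2.49 Å at the saddle point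

A: And on the cyclopropyl side?

B: Where C9 passes N3, H9···C8 closes to 2.26 Å at the saddle point

A: Does the moving bond itself change along the path?

B: C5-C6 is 1.47 Å before the turn, 1.48 Å at the saddle point and 1.48 Å after the turn

A: Does the angle at C5 respond?

B: The angle C4-C5-C6 reads 121° at the saddle point, against 122° before the turn and 123° after the turn

A: Now the energies. How high is the barrier, and on what footing do we count it?

B: Gas-phase electronic energy is meant, and barriers count from the starting form, where nothing else is named. The turn crosses a saddle point 6.7 kcal/mol above the start in electronic energy and carries a barrier of 8.3 kcal/mol in Grimme's free energy at 298 K. Only one starting conformer was followed.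

A: Where does the step end?

B: The step ends 1.1 kcal/mol above its start in electronic energy That leaves 5.6 kcal/mol in electronic energy for the reverse step.

A: And the free energy of the whole step?

B: The free energy of the step comes to 1.1 kcal/mol

A: Is there a second way through, with the partners exchanged?

B: The passage with C4 facing N3 was not computed.

A: Finally, what level stands behind these numbers?

B: The potential was trained on ωB97M-V/def2-TZVPD.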